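Which bonds have to be made and broken in `COC(=O)c1ccc([C-:5]([CH:3]=[CH2:8])[N+:7]#[C:1]C)cc1>>COC(=O)c1ccc([C:5]2=[CH:3][CH2:8][C:1](C)=[N:7]2)cc1`?

As drawn, from left to right, this step is a 1,5-electrocyclisation of a C-vinyl nitrile ylide.

What is new on the product side? C1-C8 forms: this bond joins the nitrile carbon C1 to C8, the terminal carbon of the vinyl group. What is gone? The drawing marks no bond between labelled atoms as broken, and every link of the reactant is still present in the product.

What is the left-hand molecule? The reactant `[CH2:8]=[CH:3][C-:5]([N+:7]#[C:1]C)c1ccc(C(=O)OC)cc1` is an open chain with two formal charges, negative on C5 and positive on N7. C5 is bonded to N7 and to C3. N7 carries a triple bond to C1, and C3 carries a double bond to C8.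

What is the right-hand molecule? The product `COC(=O)c1ccc([C:5]2=[CH:3][CH2:8][C:1](C)=[N:7]2)cc1` is neutral, with no formal charges, and it holds a five-membered ring. The ring runs from C5 through C3, C8, C1 and N7 and back to C5.

Which drawn bonds differ between the two sides? C3-C8 drops to a single bond. C5-C3 rises to a double bond. C1-N7 drops to a double bond.

What sits at the reacting atoms? C5 carries a benzene ring, and the ester group stands para to C5 on that ring. C1 carries a methyl group. C3 bears one hydrogen, and C8 bears two.

Both levels are run on one set of geometries, from B3LYP-D3(BJ)/def2-SVP; each reaction energy is taken between the reactant and the product, each at its lowest located minimum; the comparison is of electronic energies in the gas phase. From B3LYP-D3(BJ)/def2-SVP to B3LYP-D3(BJ)/def2-TZVP this step's reaction energy goes from -42.4 kcal/mol to -41.2 kcal/mol: a shift of +1.2 kcal/mol. For this class (99 counted steps), the shift has its median at +1.2 kcal/mol; +0.6 kcal/mol to +1.9 kcal/mol holds eight of ten; among those counted, this step lies inside that span. Given a further step of the class, the class's rule gives its reaction energy at B3LYP-D3(BJ)/def2-TZVP as the one at B3LYP-D3(BJ)/def2-SVP plus 1.2 kcal/mol, usually to within 0.7 kcal/mol, that span's farthest reach from its median; what the margin covers is the shift's spread among the counted steps, not the error of either level. Worked on this step, -42.4 kcal/mol plus 1.2 kcal/mol makes -41.2 kcal/mol: the value at B3LYP-D3(BJ)/def2-TZVP, to the tenth.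

How often such an estimate holds was counted on some computed cases of the class; for further cases it may hold less often.

On the same geometries the more reliable ωB97M-V/def2-TZVP gives this step a reaction energy of -51.9 kcal/mol.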